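The question: in the step `Cl[C:7]#[N+:4][O-:1].CS[C:5]1=[CH:6]C(=O)CCC1>>CS[C@:5]12CCCC(=O)[C@H:6]1[C:7](Cl)=[N:4][O:1]2`, which bonds change, how far has each come at the transition state, and how high is the barrier?

Two bonds have to be made, C7-C6 and O1-C5, and no bond is broken outright. C6-C5 drops to a single bond, and C7-N4 drops from triple to double. The step drawn here, read from left to right, is a 1,3-dipolar cycloaddition of a nitrile oxide to an alkene. Partner A is `[O-:1][N+:4]#[C:7]Cl`, which bears O1, N4 and C7, and partner B is `CS[C:5]1=[CH:6]C(=O)CCC1`, which bears C5 and C6.

Now the groups on the reacting atoms. C7 carries the chlorine. C5 carries sulfur with its methyl group, and C6 carries one hydrogen and stands next to the ketone carbon. The ring of partner B has six members. In the product, O1, N4, C7, C6 and C5 make a new ring that shares the C5-C6 bond with the old one, and C5 ends up bonded to sulfur, O1 and two ring carbons.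

How long are the two forming bonds at the transition state? The optimised saddle point has lengths of 2.22 Å for C7-C6 and 2.50 Å for O1-C5 at the transition state. For comparison, the product has C7-C6 measuring 1.51 Å at the product end of the path and O1-C5 measuring 1.45 Å.

How far has each bond come? By bond order is meant the Wiberg bond order in the IAO basis, by charge the IAO charge, at B3LYP-D3(BJ)/def2-SVP. C7-C6 has made 27% of its change in bond order at the transition state, and O1-C5 has made 17% of its change in bond order. The two forming bonds have made 22% of their change in bond order on average, and this is an early transition state. The bonds already present in the partners carry a bond order of 2.06 for C7-N4 at the transition state, a bond order of 1.49 for C6-C5 and a bond order of 1.37 for O1-N4.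

Do the two new bonds change in sequence, and does the path pause anywhere on the way? Along the path C7-C6 changes before O1-C5, and the path has a single stage.

Which partner gives electrons? Partner B has given up 0.08 e of charge at the transition state, and partner A has taken up 0.08 e of charge at the transition state. The frontier orbitals show a gap of 5.6 eV from the HOMO of partner B to the LUMO of partner A at B3LYP-D3(BJ)/def2-SVP, beside a gap of 5.8 eV from the HOMO of partner A to the LUMO of partner B at B3LYP-D3(BJ)/def2-SVP.

What does it cost to bend each partner into shape? For the energies, here the level is ωB97X-D/def2-TZVP//B3LYP-D3(BJ)/def2-SVP in the gas phase, energies are told in free energy (low modes after Grimme, 1 atm) and a barrier is measured from the complex of the two partners, save where something else is named. The electronic distortion energy of partner A at B3LYP-D3(BJ)/def2-SVP in the gas phase, 14.6 kcal/mol, is larger than that of partner B, 3.5 kcal/mol. Against this cost stands an electronic interaction energy of -18.3 kcal/mol between the two distorted partners at the transition state at B3LYP-D3(BJ)/def2-SVP in the gas phase.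

How high is the barrier? The calculation gives a 16.3 kcal/mol barrier above the complex of the two partners, in free energy (low modes after Grimme, 1 atm) at ωB97X-D/def2-TZVP//B3LYP-D3(BJ)/def2-SVP in the gas phase.

Where does the step end? The path closes with a reaction energy that comes to -37.0 kcal/mol between the minima at the two ends of the path, in free energy (low modes after Grimme, 1 atm) at ωB97X-D/def2-TZVP//B3LYP-D3(BJ)/def2-SVP in the gas phase.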